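Notes on one swapped group. Read the drawing first: `C[C:7]([O:5][C@H:4](c1cccc(F)c1)[CH:8]=[CH2:6])=[CH2:9]>>C[C:7](=[O:5])[CH2:9][CH2:6]/[CH:8]=[CH:4]/c1cccc(F)c1`. C4 carries the 3-fluorophenyl ring, O5 and the vinyl carbon C8, and C7 carries a methyl group, O5 and the methylene end C9. The fluorine stands meta to the ring carbon joined to C4. C9-C6 forms and O5-C4 breaks, and the reacting atoms make a ring of six atoms at the transition state, a chair. The other member, `[CH2:6]=[CH:8][C@H:4]([O:5][C:7](=[CH2:9])C)c1ccco1`, has the same reacting atoms, with a 2-furyl ring on C4 in place of the 3-fluorophenyl ring. The one change sits right on C4, an atom that loses a bond. A note on terms for later use: by bond order is meant the Wiberg bond order in the IAO basis, by charge the IAO charge, at B3LYP-D3(BJ)/def2-SVP.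

The forecaster reasoned that the carbon-oxygen bond would break ahead of the new carbon-carbon bond. The forecaster reasoned that C4 would carry a partial positive charge at the transition state. It argued that the oxygen lone pair of the 2-furyl ring would feed that position. The forecaster expected the meta fluorine to act through its inductive pull alone, draining electron density from C4. The forecaster concluded that the 2-furyl member would have the lower barrier and named a figure for the gap.

Unless something else is named, barriers are counted from the reactant at its lowest located minimum and given in electronic energy, in the gas phase, at ωB97M-V/def2-TZVP//B3LYP-D3(BJ)/def2-SVP. The blind forecast that the 2-furyl member would have the lower barrier holds: the barrier in electronic energy above the reactant at its lowest located minimum at ωB97M-V/def2-TZVP//B3LYP-D3(BJ)/def2-SVP in the gas phase for the 3-fluorophenyl member, 30.0 kcal/mol, is higher than that for the 2-furyl member, 28.6 kcal/mol. As for size, the blind forecast of 2.5 kcal/mol for the gap by which the 2-furyl member would lie below the other, both barriers taken in electronic energy above the reactant at its lowest located minimum at ωB97M-V/def2-TZVP//B3LYP-D3(BJ)/def2-SVP in the gas phase, came out 1.1 kcal/mol too large, which counts as a hit. Going from the 2-furyl member to the 3-fluorophenyl member, the barrier in electronic energy above the reactant at its lowest located minimum at ωB97M-V/def2-TZVP//B3LYP-D3(BJ)/def2-SVP in the gas phase of the 3-fluorophenyl member lies 1.4 kcal/mol above that of the 2-furyl member. For comparison, the barrier in electronic energy above the reactant at its lowest located minimum at B3LYP-D3(BJ)/def2-SVP in the gas phase for the 3-fluorophenyl member, 24.2 kcal/mol, is higher than that for the 2-furyl member, 21.2 kcal/mol.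

Now the two transition states. The ring sits on C4. Take O5-C4. The two members are about the same in the O5-C4 distance, the charge on C9, the charge on O5 and the charge on C6, all at the transition state. The optimised structures have lengths of 2.48 Å for C9-C6 and 1.93 Å for O5-C4 at the transition state of the 3-fluorophenyl member and lengths of 2.55 Å for C9-C6 and 1.95 Å for O5-C4 at the transition state of the 2-furyl member. The next bond to look at is C9-C6, the new bond. C9-C6 at the transition state of the 2-furyl member, 2.55 Å, is longer than that bond at the transition state of the 3-fluorophenyl member, 2.48 Å.

How far has each bond come? O5-C4 is further along than C9-C6 at the transition state of the 3-fluorophenyl member, and at the transition state of the 2-furyl member, O5-C4 is further along than C9-C6. The transition state is early in both members. On C4, the atom that holds the swapped ring, the structures carry 0.02 e on C4 at the transition state of the 3-fluorophenyl member and 0.00 e on C4 at the transition state of the 2-furyl member.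

Where does the step end? The reaction energy in electronic energy between the reactant and the product, each at its lowest located minimum at ωB97M-V/def2-TZVP//B3LYP-D3(BJ)/def2-SVP in the gas phase for the 2-furyl member, -25.0 kcal/mol, is lower than that for the 3-fluorophenyl member, -21.9 kcal/mol.

Does the C9-C6 distance at the transition state go along with the barrier in this pair?

In this pair the lower barrier in electronic energy above the reactant at its lowest located minimum at ωB97M-V/def2-TZVP//B3LYP-D3(BJ)/def2-SVP in the gas phase goes with the longer C9-C6 distance at the transition state.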